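`CCCc1cn[c:7]([N:5]=[N+:2]=[N-:9])[n:6]c1`

Trust nothing yet but the drawing. On the left stands a six-membered ring with two ring nitrogens, and C7 lies between them, with N6 on one side and an unlabelled nitrogen on the other. C7 carries the azide chain: N5 sits on C7, N2 in the middle bears a formal positive charge, and N9 at the free end bears a formal negative one. A propyl group sits on the ring carbon opposite C7. The reaction as drawn is `CCCc1cn[c:7]([N:5]=[N+:2]=[N-:9])[n:6]c1>>CCCc1cn[c:7]2[n:5][n:2][n:9][n:6]2c1`.

The step drawn here, read from left to right, is an azide-tetrazole ring closure.

Now read the right side atom by atom. N9 no longer ends a chain: it is bonded to N2 and N6, and the atoms C7, N5, N2, N9 and N6 form a five-membered ring that shares an edge with the six-membered ring. The formal charges of the chain are gone, and the propyl group is drawn unchanged. The one bond that forms is N6-N9, and no bond is drawn as breaking. C7-N5, N5-N2 and N2-N9 are also written differently on the two sides. A drawing, however, gives no distance and no energy, and those are what need testing.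

Two conventions apply to every figure below. For a start, charges are IAO charges and bond orders are Wiberg bond orders in the IAO basis. Further, unless something else is named, barriers are counted from the minimum at the reactant end of the path and given in electronic energy, in the gas phase, at B3LYP-D3(BJ)/def2-SVP.

How far does N9 stand from N6 on the way up, and at what energy? 24% of the way along the stretch of the path in which the bonds change, the electronic energy at B3LYP-D3(BJ)/def2-SVP in the gas phase lies 22.3 kcal/mol above the minimum at the reactant end of the path; N6-N9 measures 2.18 Å (bond order 0.23).

The saddle point comes next under scrutiny. Where does the transition state lie? The transition state lies at 49% of the stretch of the path in which the bonds change.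

And how far has N6-N9 come at that point? Early or late is judged here by the bond order: the forming bond has come 39% of its way at the transition state (early under 40%, late over 60%), which makes it early; the place on the way, in per cent of the stretch, is a second measure.

How high is that saddle point? The calculation gives a 24.7 kcal/mol barrier at B3LYP-D3(BJ)/def2-SVP in the gas phase, in electronic energy, above the minimum at the reactant end of the path. A second opinion is in order, and next to it stands a 23.9 kcal/mol barrier at ωB97M-V/def2-TZVP//B3LYP-D3(BJ)/def2-SVP in the gas phase, in electronic energy, above the minimum at the reactant end of the path.

Along the path the bonds change in one stage.

By what point of the stretch is N6-N9 at the middle of its change? N6-N9 has made half of its change by 59% of the stretch of the path in which the bonds change.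

What do N6 and N9 look like on the other side of the saddle point? 96% of the way along the stretch of the path in which the bonds change, the electronic energy at B3LYP-D3(BJ)/def2-SVP in the gas phase lies 10.6 kcal/mol above the minimum at the reactant end of the path; N6-N9 measures 1.44 Å (bond order 1.09).

The path goes on beyond the point at 96% of that stretch: the energy there is still 5.0 kcal/mol above the minimum at the product end of the path. The step as a whole carries a 5.6 kcal/mol reaction energy at B3LYP-D3(BJ)/def2-SVP in the gas phase, in electronic energy, between the minima at the two ends of the path.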